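Which bonds have to be made and broken in `O=[C:4]=[C:7](Cl)Cl.CC(C)O[C:6]#[C:5]C(F)(F)F>>CC(C)O[C:6]1=[C:5](C(F)(F)F)[C:7](Cl)(Cl)[C:4]1=O`? Two bonds form, C7-C5 and C4-C6, and no atom leaves. As drawn, from left to right, this step is a [2+2] cycloaddition of a ketene with an alkyne to a cyclobutenone. C7-C4, drawn double in the ketene, drops to a single bond. C6-C5, drawn triple in the alkyne, stands double in the product. The two chlorines stay on C7, the isopropoxy group on C6 and the trifluoromethyl group on C5, while C4, C5, C6 and C7 close a four-membered ring.

Where do the structures come from? The saddle point and the minima on both sides were optimised at B3LYP-D3(BJ)/def2-SVP, and every other level here is a single point on those geometries. Two questions stay open. How high is the barrier at that level, and what does each other level give for the same saddle point? Energies are given in electronic energy at B3LYP-D3(BJ)/def2-SVP in the gas phase and a barrier is counted from the complex of the two partners, unless something else is named.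

For the geometry's own level, the calculation gives a barrier of 23.8 kcal/mol at B3LYP-D3(BJ)/def2-SVP in the gas phase, in electronic energy, above the complex of the two partners. Beside it stands a reaction energy of -55.0 kcal/mol at B3LYP-D3(BJ)/def2-SVP in the gas phase, in electronic energy, between the minima at the two ends of the path.

What does the dispersion term do here? Take the term away and the computed value is a barrier of 25.4 kcal/mol at B3LYP/def2-SVP//B3LYP-D3(BJ)/def2-SVP in the gas phase, in electronic energy, above the complex of the two partners. Paired with it comes a reaction energy of -53.4 kcal/mol at B3LYP/def2-SVP//B3LYP-D3(BJ)/def2-SVP in the gas phase, in electronic energy, between the minima at the two ends of the path. Stated directly, at B3LYP-D3(BJ)/def2-SVP, in electronic energy, the D3(BJ) dispersion term lowers the barrier, counted from the complex of the two partners, by 1.6 kcal/mol.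

What does the basis set do? The next single point changes the basis set alone, and it yields a barrier of 23.9 kcal/mol at B3LYP-D3(BJ)/def2-TZVP//B3LYP-D3(BJ)/def2-SVP in the gas phase, in electronic energy, above the complex of the two partners. The same single point has a reaction energy of -49.2 kcal/mol at B3LYP-D3(BJ)/def2-TZVP//B3LYP-D3(BJ)/def2-SVP in the gas phase, in electronic energy, between the minima at the two ends of the path. In electronic energy in the gas phase, the change from B3LYP-D3(BJ)/def2-SVP to B3LYP-D3(BJ)/def2-TZVP//B3LYP-D3(BJ)/def2-SVP moves the barrier, counted from the complex of the two partners, by 0.1 kcal/mol: the two values count as about the same.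

What of other functionals? Two single points change the functional and keep the basis set of the optimisation. One of them brings a barrier of 21.0 kcal/mol at PBE0-D3(BJ)/def2-SVP//B3LYP-D3(BJ)/def2-SVP in the gas phase, in electronic energy, above the complex of the two partners. Its companion figure is a reaction energy of -64.2 kcal/mol at PBE0-D3(BJ)/def2-SVP//B3LYP-D3(BJ)/def2-SVP in the gas phase, in electronic energy, between the minima at the two ends of the path. In electronic energy in the gas phase, the change from B3LYP-D3(BJ)/def2-SVP to PBE0-D3(BJ)/def2-SVP//B3LYP-D3(BJ)/def2-SVP lowers the barrier, counted from the complex of the two partners, by 2.8 kcal/mol.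

The other one comes to a barrier of 27.3 kcal/mol at ωB97X-D/def2-SVP//B3LYP-D3(BJ)/def2-SVP in the gas phase, in electronic energy, above the complex of the two partners. Alongside stands a reaction energy of -61.0 kcal/mol at ωB97X-D/def2-SVP//B3LYP-D3(BJ)/def2-SVP in the gas phase, in electronic energy, between the minima at the two ends of the path. In electronic energy in the gas phase, the change from B3LYP-D3(BJ)/def2-SVP to ωB97X-D/def2-SVP//B3LYP-D3(BJ)/def2-SVP raises the barrier, counted from the complex of the two partners, by 3.5 kcal/mol.

One single point remains, and it changes functional and basis set in one step. Here the calculation has a barrier of 28.2 kcal/mol at M06-2X/def2-TZVP//B3LYP-D3(BJ)/def2-SVP in the gas phase, in electronic energy, above the complex of the two partners. With that barrier goes a reaction energy of -50.5 kcal/mol at M06-2X/def2-TZVP//B3LYP-D3(BJ)/def2-SVP in the gas phase, in electronic energy, between the minima at the two ends of the path. In electronic energy in the gas phase, the change from B3LYP-D3(BJ)/def2-SVP to M06-2X/def2-TZVP//B3LYP-D3(BJ)/def2-SVP raises the barrier, counted from the complex of the two partners, by 4.4 kcal/mol.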